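`CC(=O)N[c:7]1o[cH:1][cH:5][cH:2]1.CC/[CH:6]=[N:4]/C`

Begin with the ring in which the bonds change: at the saddle point, six reacting atoms stand in it, C7, C2, C5, C1, N4 and C6. Here is the step as drawn: `CC(=O)N[c:7]1o[cH:1][cH:5][cH:2]1.CC/[CH:6]=[N:4]/C>>CC[C@@H:6]1[C@:7]2(NC(C)=O)O[C@@H:1]([CH:5]=[CH:2]2)[N:4]1C`. As drawn, from left to right, this step is a hetero-Diels-Alder reaction of a diene with a heterodienophile. What can you read off the drawing? On the left, C7 carries the acetylamino nitrogen and C7 and C1 are both joined to the ring oxygen. In the other partner, C6 bears the ethyl group and is double-bonded to N4, and N4 bears a methyl group. Two bonds form, C7-C6 and C1-N4. C6-N4 drops to a single bond, C7-C2 and C5-C1 each drop to a single bond, and C2-C5 rises to a double bond. The saddle point is exo, with ethyl as the reference group.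

The saddle point and the minima on both sides were optimised at B3LYP-D3(BJ)/def2-SVP in the gas phase. Every other level here is a single point on those structures. So two questions are open. How high is the barrier at each level? And how far do the levels differ from the one that supplied the geometries?

A word on the convention: what follows is electronic energy at B3LYP-D3(BJ)/def2-SVP in the gas phase, with each barrier counted from the separated molecules, wherever nothing else is named. With the geometries' own level as the start, the calculation arrives at a 25.7 kcal/mol barrier above the separated molecules, in electronic energy at B3LYP-D3(BJ)/def2-SVP in the gas phase. Take another basis set and you have a 25.2 kcal/mol barrier above the separated molecules, in electronic energy at B3LYP-D3(BJ)/6-31G(d)//B3LYP-D3(BJ)/def2-SVP in the gas phase. A third level gives a 25.3 kcal/mol barrier above the separated molecules, in electronic energy at PBE0-D3(BJ)/def2-TZVP//B3LYP-D3(BJ)/def2-SVP in the gas phase. A fourth brings a 27.1 kcal/mol barrier above the separated molecules, in electronic energy at ωB97X-D/def2-SVP//B3LYP-D3(BJ)/def2-SVP in the gas phase. The fifth yields a 28.3 kcal/mol barrier above the separated molecules, in electronic energy at ωB97M-V/def2-TZVP//B3LYP-D3(BJ)/def2-SVP in the gas phase.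

Now the reaction energies. Where does the product stand against the two starting molecules? The geometries' own level has a 0.6 kcal/mol reaction energy between the separate, relaxed molecules of the two sides, in electronic energy at B3LYP-D3(BJ)/def2-SVP in the gas phase. In the same order of levels, you next meet a -0.4 kcal/mol reaction energy between the separate, relaxed molecules of the two sides, in electronic energy at B3LYP-D3(BJ)/6-31G(d)//B3LYP-D3(BJ)/def2-SVP in the gas phase. Then comes a -3.9 kcal/mol reaction energy between the separate, relaxed molecules of the two sides, in electronic energy at PBE0-D3(BJ)/def2-TZVP//B3LYP-D3(BJ)/def2-SVP in the gas phase. The fourth entry is a -6.0 kcal/mol reaction energy between the separate, relaxed molecules of the two sides, in electronic energy at ωB97X-D/def2-SVP//B3LYP-D3(BJ)/def2-SVP in the gas phase. The fifth is a -4.8 kcal/mol reaction energy between the separate, relaxed molecules of the two sides, in electronic energy at ωB97M-V/def2-TZVP//B3LYP-D3(BJ)/def2-SVP in the gas phase.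

So how far does each barrier lie from the reference? Begin with the level that shares its functional name with the reference: with B3LYP-D3(BJ)/def2-SVP as the reference, B3LYP-D3(BJ)/6-31G(d)//B3LYP-D3(BJ)/def2-SVP moves the barrier, counted from the separated molecules, by no more than 0.5 kcal/mol, in electronic energy in the gas phase: the two values count as about the same. What of the third level? Here, with B3LYP-D3(BJ)/def2-SVP as the reference, PBE0-D3(BJ)/def2-TZVP//B3LYP-D3(BJ)/def2-SVP moves the barrier, counted from the separated molecules, by no more than 0.4 kcal/mol, in electronic energy in the gas phase: the two values count as about the same. And the fourth? In this case, with B3LYP-D3(BJ)/def2-SVP as the reference, ωB97X-D/def2-SVP//B3LYP-D3(BJ)/def2-SVP gives a barrier, counted from the separated molecules, that is 1.4 kcal/mol higher, in electronic energy in the gas phase. That leaves the fifth: with B3LYP-D3(BJ)/def2-SVP as the reference, ωB97M-V/def2-TZVP//B3LYP-D3(BJ)/def2-SVP gives a barrier, counted from the separated molecules, that is 2.6 kcal/mol higher, in electronic energy in the gas phase.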